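`CC[N:2]([CH:7]=[O:3])[Si:1](C)(C)C`

Si1-O3 has to be made and Si1-N2 has to be broken in this reaction: `CC[N:2]([CH:7]=[O:3])[Si:1](C)(C)C>>CC/[N:2]=[CH:7]/[O:3][Si:1](C)(C)C`. The step drawn here, read from left to right, is a 1,3-shift of a silyl group from nitrogen to oxygen. The left-hand molecule is a formamide: N2 carries an ethyl group, the formyl carbon C7 and Si1, and Si1 is the silicon of a trimethylsilyl group. C7 holds one hydrogen and is double-bonded to O3. The right-hand molecule is a silyl imidate, an open chain with its atoms in the row ethyl group, N2, C7, O3, Si1. On this side N2 has two neighbours, the ethyl carbon and C7, and O3 has two as well, C7 and Si1. N2-C7 rises to a double bond, and C7-O3 drops to a single bond. Both molecules are neutral. By reaction energy is meant the difference between the reactant and the product, each at its lowest located minimum; the comparison is of electronic energies in the gas phase; both levels are run on one set of geometries, from B3LYP-D3(BJ)/def2-SVP. At B3LYP/def2-SVP this step's reaction energy is 1.3 kcal/mol; at B3LYP-D3(BJ)/def2-SVP it is 4.4 kcal/mol; that is a shift of +3.1 kcal/mol. Over 201 counted steps of this class, the shift has a median of +1.9 kcal/mol, eight of ten from +1.0 kcal/mol to +3.6 kcal/mol; this step, one of those counted, lies inside that span. With a further step of this class in hand, add 1.9 kcal/mol to the value at B3LYP/def2-SVP, and the result estimates that step's reaction energy at B3LYP-D3(BJ)/def2-SVP, give or take 1.7 kcal/mol, that span's farthest reach from its median; what the margin covers is the shift's spread among the counted steps, not the error of either level; in this class the margin exceeds half of the median shift (1.7 kcal/mol against 1.9 kcal/mol): eight of ten counted steps shift the same way, by anything from +1.0 kcal/mol to +3.6 kcal/mol, so the rule gives the direction rather than the size. Worked on this step, 1.3 kcal/mol plus 1.9 kcal/mol makes 3.2 kcal/mol; the value computed at B3LYP-D3(BJ)/def2-SVP is 4.4 kcal/mol, a gap of 1.2 kcal/mol, inside the margin; if the 1.9 kcal/mol is left out, the gap comes to 3.1 kcal/mol.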